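A: The forecaster saw the structures, the bonds that change and what was asked, and it saw no number of the calculation. The step as drawn: `c1ccc2cccc(C[N:1](CCC#CC(C)(C)C)CC)c2c1.[CH2:8]([Br:4])c1ccc(cc1)F>>CC[N@@+:1](CCC#CC(C)(C)C)(Cc1cccc2ccccc12)[CH2:8]c1ccc(F)cc1.[Br-:4]`

B: What can be read off the drawing?

A: In the substrate, N1 carries an ethyl group, a naphthylmethyl group and a chain with an alkyne that ends in a tert-butyl group. In the fluorobenzyl bromide, C8 is the methylene carbon between the ring and Br4. N1-C8 forms and C8-Br4 breaks. The step is an SN2 attack on an alkyl halide by a tertiary amine.

B: What did the forecaster make of the barrier?

A: The forecaster reasoned that two neutral partners become a separated charge pair, and that this should raise the barrier. It thought the aromatic ring at C8 should lower the barrier by conjugating with that centre. The forecaster argued that the groups around N1 should raise the barrier again. The forecaster concluded on a figure from that balance.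

B: And the two lengths?

A: The forecaster reasoned that C8-Br4 should stretch far before the developing charges could bind each other by their own attraction. It expected N1-C8 to stay somewhat long, clearly longer than the finished bond, for the same groups around N1.

B: Then the calculation.

A: OrbMol v2 (a neural network potential) produced both geometries and energies. Throughout, the scale is gas-phase free energy (298 K, 1 atm, Grimme's treatment of low modes), from the partners' complex, unless noted.

B: How high is the climb?

A: The calculation arrives at a 29.0 kcal/mol barrier. The blind forecast of 21.0 kcal/mol for the barrier turned out 8.0 kcal/mol too low. The path began from one starting conformer.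

B: What does the saddle point look like?

A: For what comes next, GFN2-xTB supplied both the charges and the Wiberg bond orders. The structure carries a bond order of 0.33 for N1-C8 at the saddle point and a bond order of 0.46 for C8-Br4. The substrate has given up charge at the transition state, and the fluorobenzyl bromide has taken up charge at the saddle point.

B: Which lengths go with those bond orders?

A: For the bond to nitrogen, the optimised structures have N1-C8 of length 1.53 Å at the path's product end and N1-C8 measuring 2.05 Å at the saddle. The forecast of 2.12 Å for N1-C8 proved 0.07 Å too long.

B: And on the bromine side?

A: There the calculation pairs C8-Br4 measuring 1.96 Å at the path's start with C8-Br4 of length 2.58 Å at the saddle. The forecast of 2.50 Å for C8-Br4 lay 0.08 Å too short. The potential was built to copy ωB97M-V/def2-TZVPD.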